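What happens in this step, `CO[C:4](/[CH:3]=[N:1]/C)=[CH:5]/[O:6][C:9](C)=O>>CO/[C:4](=[CH:3]/[N:1](C)[C:9](C)=O)[CH:5]=[O:6]`, and how high is the climb?

Let us take it slowly, starting from the drawing. On the left, O6 carries an acetyl group, and C9 is the carbonyl carbon of that group. O6 is joined to C5, and C5 is double-bonded to C4. C4 bears a methoxy group and is also joined to C3. C3 is double-bonded to N1, and N1 carries a methyl group. On the right, the acetyl group sits on N1 and C5 is an aldehyde carbon.

Comparing the two sides, N1-C9 forms and O6-C9 breaks. As drawn, C3-C4 rises to a double bond and N1-C3 drops to a single bond. In the same way, C5-O6 rises to a double bond and C4-C5 drops to a single bond. The step drawn here, read from left to right, is a 1,5-shift of an acyl group from oxygen to nitrogen.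

Here is what a forecaster expected from the structures alone. It reasoned that the lone pair of N1 could reach C9 through a cyclic arrangement of N1, C3, C4, C5, O6 and C9. The forecaster judged that N1 would be only a modestly strong nucleophile in this neutral uncatalysed setting. It reasoned that negative charge on O6 would spread onto C4 and C5 (mistakenly in the case of C5, since enolate resonance skips the middle carbon and puts the charge on C4), and that this would spare the path a true tetrahedral intermediate. N1-C9 should be largely formed before O6-C9 lengthens appreciably, the forecaster argued. It expected two stages through a single transition state. That transition state should lie roughly midway, with both partial bonds present. The forecaster reasoned that its barrier estimate should be that of a neutral intramolecular transfer with no proton relay.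

Now we walk along the path. The level is B3LYP-D3(BJ)/def2-SVP in the gas phase and the energies are given in electronic energy, unless something else is named; a barrier is counted from the minimum at the reactant end of the path. Charges are IAO charges and bond orders are Wiberg bond orders in the IAO basis.

Start with N1 and C9: 2% into the stretch of the path in which the bonds change, the electronic energy at B3LYP-D3(BJ)/def2-SVP in the gas phase stands at 4.4 kcal/mol above the minimum at the reactant end of the path; N1-C9 is 2.37 Å long (bond order 0.08), O6-C9 is 1.39 Å long (0.95).

Where does the transition state lie? The transition state lies at 33% of the stretch of the path in which the bonds change. The blind forecast that the transition state would be central holds: the two forming and breaking bonds have made 42% of their change in bond order at the transition state, on average: by that measure (under 40% early, over 60% late) it is central; where it lies on the way, in per cent of the stretch, is another measure.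

The climb to that saddle comes out as a barrier of 16.0 kcal/mol in electronic energy above the minimum at the reactant end of the path at ωB97M-V/def2-TZVP//B3LYP-D3(BJ)/def2-SVP in the gas phase. Beside it stands a barrier of 12.9 kcal/mol in electronic energy above the minimum at the reactant end of the path at B3LYP-D3(BJ)/def2-SVP in the gas phase. The blind forecast of 28.0 kcal/mol for the barrier in electronic energy above the minimum at the reactant end of the path at B3LYP-D3(BJ)/def2-SVP in the gas phase lies 15.1 kcal/mol over the calculated value.

As for the shape of the whole path, the blind forecast that the path would run in two stages does not hold: the path has a single stage.

Do N1-C9 and O6-C9 change together or one after the other? N1-C9 reaches half of its change at 34% of the stretch of the path in which the bonds change, and O6-C9 reaches half of its change at 40% of that stretch. The blind forecast that N1-C9 would change before O6-C9 along the path has the numbers leaning in its favour: they put N1-C9 ahead, though not by enough on every measure for a firm call.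

Now return to N1 and C9: 74% into the stretch of the path in which the bonds change, the electronic energy at B3LYP-D3(BJ)/def2-SVP in the gas phase stands at 3.0 kcal/mol above the minimum at the reactant end of the path; N1-C9 is 1.46 Å long (bond order 0.92), O6-C9 is 2.36 Å long (0.07). At 74% of that stretch the path is not yet at its end: the energy there lies 7.0 kcal/mol above the minimum at the product end of the path. The calculation gives a reaction energy in electronic energy between the minima at the two ends of the path at B3LYP-D3(BJ)/def2-SVP in the gas phase that comes to -4.0 kcal/mol.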